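`C[N-:5][N+:6]#[C:9]C(F)(F)F.C[Se][CH:4]=[CH2:7]>>C[Se][C@H:4]1[N:5](C)[N:6]=[C:9](C(F)(F)F)[CH2:7]1`

`C[N-:5][N+:6]#[C:9]C(F)(F)F.C[CH:4]=[CH2:7]>>C[N:5]1[N:6]=[C:9](C(F)(F)F)[CH2:7][C@@H:4]1C`

The pair shown is made of two reactions of a single class: from left to right as drawn, a 1,3-dipolar cycloaddition of a nitrile imine to an alkene each time.

Both reactions start from one and the same nitrile imine: C9 is joined to N6 by a triple bond and N6 to N5, with a negative formal charge on N5 and a positive one on N6; N5 bears a methyl group and C9 a trifluoromethyl group. Its partner on the left-hand side is in each case an alkene with the double bond C4-C7, C7 being the unsubstituted methylene end. The right-hand side of each reaction holds one molecule, a five-membered ring of C4, N5, N6, C9 and C7. That ring contains two bonds absent from the left-hand side: the new bonds C9-C7 and N5-C4. C7-C4 drops to a single bond, the triple bond C9-N6 drops to a double bond, and the formal charges on N5 and N6 are gone. The one group that is changed stands on C4: the methylseleno member carries a methylseleno group there, attached through selenium, and the methyl member a methyl group. On the left-hand side this group sits on an alkene carbon whose bonds change; on the right-hand side it sits on the same atom, now the ring carbon bonded to N5 and C7.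

What is compared throughout is the electronic reaction energy at B3LYP-D3(BJ)/def2-SVP; right-hand side less left-hand side, taken between the separate, relaxed molecules of the two sides: that is either member's reaction energy; lower means further towards the negative; at 1.0 kcal/mol or less apart, two reaction energies are too close to call; structures are not part of the comparison: reactants and products are the gas-phase ones in both media.

The methylseleno member's reaction energy in the gas phase amounts to -73.1 kcal/mol, the methyl member's to -71.5 kcal/mol, so that the methylseleno member lies 1.6 kcal/mol lower.

The methylseleno member has a reaction energy of -72.4 kcal/mol in a conductor-like polarizable continuum model of toluene, the methyl member one of -71.4 kcal/mol, 1.0 kcal/mol from each other: no lower member is named.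

The difference, the methyl member's reaction energy less the methylseleno member's, is what a formal exchange would cost or give: the methyl member's reaction forwards together with the methylseleno member's backwards.

From the gas phase to the conductor-like model of toluene, +0.7 kcal/mol is the shift of the methylseleno member's reaction energy and +0.1 kcal/mol that of the methyl member's: the difference goes from +1.6 kcal/mol to +1.0 kcal/mol, a change of 0.6 kcal/mol.

From 178 reactions of this class 149 pairs were formed and counted: this change of medium shifts a reaction energy by 0.7 kcal/mol and the difference within a pair by 0.4 kcal/mol, median sizes; in eight pairs out of ten the difference changes by at most 0.6 kcal/mol; ranking is possible in the gas phase for 101 pairs: in the conductor-like model of toluene the ranking comes out the same in 92, opposite in none, too close to call in 9; that count includes this pair.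

If a further pair from the class is to be judged, the difference in the conductor-like model of toluene can be put equal to the one in the gas phase, a rule that is off by 0.6 kcal/mol or less eight times out of ten; of the 101 ranked pairs the ranking survives in 92; for a single reaction energy the median shift is 0.7 kcal/mol, above the difference's 0.4 kcal/mol yet under two times that; the accuracy of the continuum model is not what these counts test.

Carried over unchanged, this pair's difference would be off by 0.6 kcal/mol, within the 0.6 kcal/mol allowed; in the gas phase the lower reaction energy belongs to the methylseleno member; in the conductor-like model of toluene the call is too close.

How often such an estimate holds was counted on some computed cases of the class; for further cases it may hold less often.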